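The problem as set concerns the fragmentation `C[C:2](N)([C:9](=O)O)[C:5](C)(C)[OH:6]>>C[C:2](N)=[C:5](C)C.O=[C:9](O)[OH:6]`. How high is the barrier above the reactant, and where between the two sides does the transition state stand? The convention for the answer comes next. The energies are electronic energies at B3LYP-D3/TZVP in the gas phase, each side as the set optimised it, each molecule on its own: the energies and the saddle point come from the RGD1 data set, which assigned the saddle point to this reaction with a trained classifier and reports no path followed from it at a DFT level. Ours are the bond orders (Wiberg, IAO basis) and the IAO charges, at B3LYP-D3(BJ)/def2-SVP on the set's geometries.

The drawn structures fix the bookkeeping. In the reactant `C[C:2](N)([C:9](=O)O)[C:5](C)(C)[OH:6]`, C2 carries a methyl group, the amino group and the carboxyl carbon C9, and its neighbour C5 carries two methyl groups and the hydroxyl oxygen O6. In the products, O6 is bonded to C9 in `O=[C:9](O)[OH:6]`, and C2 and C5 share a double bond in `C[C:2](N)=[C:5](C)C`. C9-O6 forms, C2-C9 breaks, C5-O6 breaks, and C2-C5 rises to a double bond. The reacting atoms form a ring of four at the transition state.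

The forecaster reasoned that a four-centre cleavage of this kind should be costly. It reasoned that a tertiary C5 would tolerate cationic character and that the amino group on C2 would support the developing double bond, both of which should ease the climb. Against this, the forecaster judged the hydroxyl oxygen a weak nucleophile toward C9 and expected charge separation to carry a penalty. For the geometry, the forecaster expected C5-O6 to be substantially broken, since the tertiary centre should support heterolysis. C2-C9 was expected to be clearly stretched but less so.

The calculation gives a barrier above the reactant that comes to 57.9 kcal/mol. The blind forecast of 58.0 kcal/mol for the barrier was 0.1 kcal/mol too high, which counts as a hit. The balance between the two sides is a 19.6 kcal/mol reaction energy, and the way back has a 38.3 kcal/mol reverse barrier above the separate products.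

The optimised saddle point has 1.52 Å for C9-O6 and 1.74 Å for C2-C9 and 2.14 Å for C5-O6 at the transition state. For the carbon-carbon bond: the forecast of 1.90 Å for C2-C9 was 0.16 Å too long. Regarding the bond from the tertiary carbon to oxygen, the forecast of 2.10 Å for C5-O6 was 0.04 Å too short, which counts as a hit. In bond-order terms, C5-O6 has made 76% of its change in bond order, and C2-C9 has made 30% of its change in bond order. As to the position, on average the three forming and breaking bonds stand at 58% of their change in bond order, and the saddle point is central.

In short: a barrier of 57.9 kcal/mol above the reactant at B3LYP-D3/TZVP; a central transition state.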